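How high is the barrier of the step `O(C)c1c(OC)cc2c(c1OC)[C@H]1CN([C@@H](CC2)[c:8]2[cH:9][c:4](OC(=O)C)c(cc21)OC)C(C(F)(F)F)=O.F[C:7](F)F>>O=C(C)O[C:4]1[C@H:9]([C:8]2C(=CC=1OC)[C@@H]1CN(C(=O)C(F)(F)F)[C@H]2CCc2c1c(c(OC)c(OC)c2)OC)[C:7](F)(F)F`, and how long is C9-C7 at its transition state?

The forecaster saw the structures, the bonds that change, the level of theory, the medium and the question. It saw no energy, no length and no other number of the calculation. As drawn, the step is an attack of a small carbon radical at a carbon of a six-membered aromatic ring. In the substrate C9 carries a hydrogen and lies in the ring between C4, which bears the acetoxy group, and C8. In the product C9 carries that hydrogen and the trifluoromethyl group, and C8 carries the unpaired electron as drawn. C9-C7 is the new bond, and C8-C9 and C9-C4 each drop to a single bond.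

The forecaster reasoned that the trifluoromethyl radical was strongly electrophilic and that the ring would pass charge to it at the saddle point. The forecaster argued that the unpaired electron of the adduct would spread over C8, C4 and the para ring carbon. It thought that the alkyl group at C8 and the acetoxy oxygen at C4 would both help stabilise that adduct. The forecaster assumed that the compact, pyramidal radical would approach C9 easily. It judged the addition clearly exothermic, since a strong carbon-carbon bond would form at the price of part of the ring's special stability. The forecaster concluded that the transition state would be early, with a long forming bond. It expected the free energy barrier to come mainly from the entropic penalty of joining two species into one. A loose transition state with soft modes should offset part of that penalty.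

Behind the coordinates and energies stands OrbMol v2, which is a neural network potential. As for the energies, barriers start from the isolated molecules, in gas-phase free energy (1 atm, 298 K, low modes treated after Grimme).

Addition of the radical to C9 has a barrier that comes to 13.8 kcal/mol. The blind guess of 11.0 kcal/mol for the barrier was 2.8 kcal/mol too low. The step as a whole carries a -11.1 kcal/mol reaction energy between the isolated, relaxed molecules of both sides. The path started from a single initial conformer.

Next come the two ring bonds at C9. The calculation yields a C8-C9 separation of 1.39 Å at the reactant end of the path, C8-C9 measuring 1.42 Å at the saddle point and C8-C9 measuring 1.50 Å at the path's end. The other ring bond shows C9-C4 at 1.37 Å at the reactant end, C9-C4 measuring 1.40 Å in the transition state and C9-C4 measuring 1.50 Å at the path's end.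

The remaining question concerns the new bond. The optimised structures have a C9-C7 distance of 1.54 Å at the end of the path and C9-C7 measuring 2.16 Å at the saddle point. The forecast of 2.35 Å for C9-C7 turned out 0.19 Å too long. The potential stands in for ωB97M-V with def2-TZVPD. To agree with DFT on like steps, the energy of the separated reactants was raised by four tenths of a kcal/mol.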